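A forecaster seeing only these two molecules would fix first on the diazo carbon and on the double bond of the small aldehyde across from it. The step as drawn is `COc1ccc([CH:3]=[N+:7]=[N-:1])cc1.C/[CH:5]=[CH:8]\C=O>>COc1ccc([C@@H:3]2[N:7]=[N:1][C@H:5](C)[C@@H:8]2C=O)cc1`. As drawn, from left to right, this step is a 1,3-dipolar cycloaddition of a diazo compound to an alkene. Partner A is `COc1ccc([CH:3]=[N+:7]=[N-:1])cc1`, which bears N1, C3 and N7, and partner B is `C/[CH:5]=[CH:8]\C=O`, which bears C5 and C8. In partner A, C3 carries the para-methoxyphenyl ring and one hydrogen, N7 is the middle nitrogen and N1 is the end nitrogen. In partner B, C8 bears the aldehyde group and C5 bears the methyl group. C3-C8 and N1-C5 form in this step, and the product is a five-membered ring with a nitrogen-nitrogen double bond in it. C3-N7 drops to a single bond, and so does C8-C5.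

The forecaster reasoned that C3 would supply the electronic push and that the para-methoxyphenyl group would enrich it. The forecaster judged that the natural acceptor site of partner B would be C5, with its electron poverty relayed from the aldehyde through the double bond. The drawing pairs C3 with C8 and sends N1 to C5. The forecaster thought this would be the less natural orbital match, so the barrier should sit above what the other pairing would give. The methyl group on C5 was expected to resist the approach of N1. The forecaster guessed a figure for the barrier above the complex from that mismatch and that methyl group.

The same reading was expected to decide the two distances. The forecaster argued that C3 would be strongly nucleophilic and, mistakenly, that C8 would be activated by the neighbouring carbonyl (which in fact makes C5 the electrophilic carbon), so on that premise the C3-C8 contact should be the shorter one. The forecaster expected N1-C5 to stay longer because that bond should be electronically weaker and should meet the methyl group. The forecaster assumed that neither bond would be very short because the dipole should keep much of its original geometry and the ring should still be unpuckered. Those two distances should describe a transition state of central character, between reactants and product.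

Now the calculation. At the saddle point the reacting atoms form a ring of five atoms, and the aldehyde carbonyl group is s-trans to the reacting C8-C5 double bond. This structure has a single imaginary frequency of 389i cm-1, and the path has a single stage.

How high is the climb? Unless something else is named, an energy here is an electronic energy at ωB97M-V/def2-TZVP on geometries from B3LYP-D3(BJ)/def2-SVP in the gas phase and a barrier is counted from the complex of the two partners. Starting from the separated molecules, the climb comes out as an 8.6 kcal/mol barrier in electronic energy above the separated molecules at B3LYP-D3(BJ)/def2-SVP in the gas phase. The 21.1 kcal/mol of electronic energy to distort partner A, the 8.9 kcal/mol of electronic energy to distort partner B and the electronic interaction energy of -21.4 kcal/mol between them add up to the barrier of 8.6 kcal/mol in electronic energy above the separated molecules at B3LYP-D3(BJ)/def2-SVP in the gas phase. Starting from the complex of the two partners, the calculation has an 18.5 kcal/mol barrier in electronic energy above the complex of the two partners at ωB97M-V/def2-TZVP//B3LYP-D3(BJ)/def2-SVP in the gas phase. The blind forecast of 16.0 kcal/mol for the barrier in electronic energy above the complex of the two partners at ωB97M-V/def2-TZVP//B3LYP-D3(BJ)/def2-SVP in the gas phase was 2.5 kcal/mol too low. The step as a whole carries a reaction energy of -27.5 kcal/mol in electronic energy between the minima at the two ends of the path at ωB97M-V/def2-TZVP//B3LYP-D3(BJ)/def2-SVP in the gas phase.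

Next, the carbon-carbon contact in the optimised saddle point, with a C3-C8 distance of 2.32 Å at the transition state. The forecast of 2.25 Å for C3-C8 was 0.07 Å too short, which counts as a hit. The contact between nitrogen and carbon comes in with an N1-C5 distance of 2.07 Å. The forecast of 2.40 Å for N1-C5 was 0.33 Å too long. For scale, the finished ring has a C3-C8 distance of 1.56 Å at the product end of the path and an N1-C5 distance of 1.49 Å.

Distances are one way to read the structure, and electrons are another. Charges are IAO charges and bond orders are Wiberg bond orders in the IAO basis, at B3LYP-D3(BJ)/def2-SVP. The new bonds appear as C3-C8 with a bond order of 0.29 at the transition state and N1-C5 with a bond order of 0.41. The bonds already present in the partners stand at C3-N7 with a bond order of 1.26, C8-C5 with a bond order of 1.43 and N7-N1 with a bond order of 2.20.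

Turning to the orbitals of the two partners, the gap from the HOMO of partner B to the LUMO of partner A at B3LYP-D3(BJ)/def2-SVP, 5.4 eV, is larger than the gap from the HOMO of partner A to the LUMO of partner B at B3LYP-D3(BJ)/def2-SVP, 3.5 eV. As for the charge, partner A has given up 0.13 e of charge at the transition state, and partner B has taken up 0.13 e of charge at the transition state.

What does the motion over the saddle point look like? Of the stretching of the two forming bonds in the imaginary mode, C3-C8 makes up 50%, and of the stretching of the two forming bonds in the imaginary mode, N1-C5 makes up 50%. The two new bonds show a synchronicity of 0.84 at the transition state.

How far have they come? C3-C8 has made 30% of its change in bond order at the transition state, and N1-C5 has made 42% of its change in bond order. On average the two forming bonds stand at 36% of their change in bond order. The blind forecast that the transition state would be central does not hold: the saddle point is early.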